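`c1cc(C/[C:8](=[O+:7]/[O-:1])[CH2:3]c2ccoc2)co1`

A: Read the reactant as drawn. C8 carries O7, and O7 carries O1; O7 has a formal positive charge and O1 a formal negative one. C8 also bears two methylene groups, and each of these bears a furan ring. C3 is one of the two methylene carbons, with H3 on it beside a second hydrogen.

B: And the product side? Write the whole step down.

A: Here it is: `c1cc(C/[C:8](=[O+:7]/[O-:1])[CH2:3]c2ccoc2)co1>>c1cc(C/[C:8]([O:7][OH:1])=[CH:3]/c2ccoc2)co1`. The step drawn here, read from left to right, is a 1,4-shift of a hydrogen from the syn alkyl group of a carbonyl oxide to its end oxygen.

B: Which bonds must change for that?

A: H3-O1 forms and H3-C3 breaks. In the drawing, C3-C8 rises to a double bond and C8-O7 drops to a single bond.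

B: What stays as it was?

A: The second methylene group on C8 and both furan rings are drawn alike on both sides. C3 keeps its other hydrogen and its furan ring. O7 keeps C8 and O1 as neighbours, O1 now carries the former H3, and the two formal charges are gone.

B: So the chain runs C3, C8, O7, O1, and H3 travels from one end of it to the other. Let us agree on the terms before we walk along it.

A: Barriers are counted from the minimum at the reactant end of the path; unless something else is named they are given in electronic energy, in the gas phase, at B3LYP-D3(BJ)/def2-SVP. The bond orders are of Wiberg's kind, in the IAO basis.

B: Then take H3 and its two partners, C3 and O1.

A: 26% into the stretch of the path in which the bonds change, the electronic energy at B3LYP-D3(BJ)/def2-SVP in the gas phase stands at 15.0 kcal/mol above the minimum at the reactant end of the path; H3-O1 is 1.56 Å long (bond order 0.19), H3-C3 is 1.19 Å long (0.68).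

B: Where does the transition state lie?

A: The transition state lies at 38% of the stretch of the path in which the bonds change.

B: How high is it?

A: The calculation gives a barrier in electronic energy above the minimum at the reactant end of the path at B3LYP-D3(BJ)/def2-SVP in the gas phase that comes to 18.8 kcal/mol. Beside it stands a barrier in electronic energy above the minimum at the reactant end of the path at ωB97M-V/def2-TZVP//B3LYP-D3(BJ)/def2-SVP in the gas phase that comes to 19.0 kcal/mol.

B: How far have H3-O1 and H3-C3 changed at the transition state?

A: The two forming and breaking bonds have made 46% of their change in bond order at the transition state, on average: by that measure (under 40% early, over 60% late) it is central; where it lies on the way, in per cent of the stretch, is another measure.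

B: Now the same two bonds, H3-O1 and H3-C3, at the next point of the path.

A: 76% into the stretch of the path in which the bonds change, the electronic energy at B3LYP-D3(BJ)/def2-SVP in the gas phase stands at 2.3 kcal/mol above the minimum at the reactant end of the path; H3-O1 is 0.99 Å long (bond order 0.77), H3-C3 is 1.89 Å long (0.08). The point at 76% of that stretch is not the path's end: its energy stands 16.6 kcal/mol above the minimum at the product end of the path. The step has a -14.3 kcal/mol reaction energy in electronic energy between the minima at the two ends of the path at B3LYP-D3(BJ)/def2-SVP in the gas phase.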